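`[CH2:2]=[S+:9][O-:4].C/[CH:7]=[CH:3]\CO`

Five atoms make up the ring in which the bonds change: C2, S9 and O4 of the sulfine, and C7 and C3 of the alkene. Drawn with labels, the reaction is `[CH2:2]=[S+:9][O-:4].C/[CH:7]=[CH:3]\CO>>C[C@H:7]1[CH2:2][S:9][O:4][C@H:3]1CO`. As drawn, from left to right, this step is a 1,3-dipolar cycloaddition of a sulfine (a thiocarbonyl oxide) to an alkene.

I read it the way I read any scheme, atom by atom. C2 is a methylene carbon, double-bonded to S9. S9 carries the positive formal charge and O4 carries the negative one. In the alkene, C7 bears the methyl group and C3 bears the hydroxymethyl group, and the two groups are drawn on the same side of the double bond. Two bonds form: C2-C7 and O4-C3. C2-S9 drops to a single bond, and so does C7-C3. In the drawn product the formal charges are gone and a five-membered ring stands, with S9 bonded to C2 and to O4, and O4 bonded to C3. The methyl group stays on C7, and the hydroxymethyl group stays on C3. The hydroxyl group takes no part in the drawn change. The transition state here is the exo one, with the methyl group as the reference group.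

What I want from the calculation is the place of the top of the climb, its height, and how far the new bonds have come at that top. For the energies, unless the sentence names something else, read every energy as electronic energy at B3LYP-D3(BJ)/def2-SVP in the gas phase and every barrier as measured from the complex of the two partners. For the bonds, the bond orders are of Wiberg's kind, in the IAO basis.

Where does the transition state lie? The transition state lies at 40% of the stretch of the path in which the bonds change. The bonds to look at are C2-C7 and O4-C3. 40% of the way along the stretch of the path in which the bonds change, the electronic energy at B3LYP-D3(BJ)/def2-SVP in the gas phase lies 18.0 kcal/mol above the complex of the two partners; C2-C7 measures 2.13 Å (bond order 0.42), O4-C3 measures 2.36 Å (0.26).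

How high is the climb? The calculation arrives at a barrier that comes to 18.0 kcal/mol in electronic energy above the complex of the two partners at B3LYP-D3(BJ)/def2-SVP in the gas phase. Beside it stands a barrier that comes to 24.6 kcal/mol in electronic energy above the complex of the two partners at ωB97M-V/def2-TZVP//B3LYP-D3(BJ)/def2-SVP in the gas phase.

How far have the two forming bonds come at the transition state? At the transition state the two forming bonds stand, on average, at 35% of their change in bond order; under 40% counts as early and over 60% as late, so it is early; the per cent of the stretch measures something else, the place on the way. The path has a single stage.

Then C2-C7 and O4-C3 are the bonds to read again. 98% of the way along the stretch of the path in which the bonds change, the electronic energy at B3LYP-D3(BJ)/def2-SVP in the gas phase lies 24.0 kcal/mol below the complex of the two partners; C2-C7 measures 1.55 Å (bond order 0.98), O4-C3 measures 1.64 Å (0.84). At 98% of that stretch the path is not yet at its end: the energy there lies 11.2 kcal/mol above the minimum at the product end of the path. The step as a whole carries a reaction energy that comes to -35.2 kcal/mol in electronic energy between the minima at the two ends of the path at B3LYP-D3(BJ)/def2-SVP in the gas phase. A basis as small as def2-SVP describes oxidised sulfur poorly. For steps of this kind the more reliable ωB97M-V/def2-TZVP puts the reaction energy about 4 kcal/mol higher than B3LYP-D3(BJ)/def2-SVP does, which would make it about -31 kcal/mol for this step.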